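The bonds to make and break can be read straight off the labels in `C/[C:2]([CH3:6])=[C:9](\C)[C:7](c1ccc(C#N)cc1)=[O:4]>>C[C:2](=[CH2:6])/[C:9](C)=[C:7](/c1ccc(C#N)cc1)[OH:4]`: H6-O4 forms and H6-C6 breaks. So the hydrogen H6 leaves the methyl carbon C6 and ends up on the carbonyl oxygen O4. The chain between those two atoms has to be redrawn as well. C6-C2 rises to a double bond, C2-C9 drops to a single bond, C9-C7 rises to a double bond and C7-O4 drops to a single bond. The aryl ring with its cyano group stays on C7, and one methyl group stays on each of C2 and C9. As drawn, from left to right, this step is a [1,5] sigmatropic shift of hydrogen from a methyl group, cis to the carbonyl group, to the oxygen of an enone or enal, giving a dienol.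

Anyone planning around this step wants two numbers. How high is the barrier, and what is the reaction energy? And how far do those numbers differ from one level of theory to another?

The saddle point and the minima on both sides were optimised at B3LYP-D3(BJ)/def2-SVP, and every other level here is a single point on those geometries. For the energies that come next, the level is B3LYP-D3(BJ)/def2-SVP in the gas phase, the energies are given in electronic energy and a barrier is counted from the reactant at its lowest located minimum, unless something else is named. The calculation starts us off with a barrier of 27.6 kcal/mol above the reactant at its lowest located minimum, in electronic energy at B3LYP-D3(BJ)/def2-SVP in the gas phase. Beside it stands a reaction energy that comes to 10.5 kcal/mol between the reactant and the product, each at its lowest located minimum, in electronic energy at B3LYP-D3(BJ)/def2-SVP in the gas phase.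

Take the basis set first, with the name of the functional kept. This swap brings us to a barrier of 29.3 kcal/mol above the reactant at its lowest located minimum, in electronic energy at B3LYP-D3(BJ)/def2-TZVP//B3LYP-D3(BJ)/def2-SVP in the gas phase. Next to that barrier comes a reaction energy that comes to 10.0 kcal/mol between the reactant and the product, each at its lowest located minimum, in electronic energy at B3LYP-D3(BJ)/def2-TZVP//B3LYP-D3(BJ)/def2-SVP in the gas phase. As a shift, going from B3LYP-D3(BJ)/def2-SVP to B3LYP-D3(BJ)/def2-TZVP//B3LYP-D3(BJ)/def2-SVP, in electronic energy in the gas phase, raises the barrier, counted from the reactant at its lowest located minimum, by 1.7 kcal/mol.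

What happens with a different functional on the original basis set? That single point delivers a barrier of 26.1 kcal/mol above the reactant at its lowest located minimum, in electronic energy at PBE0-D3(BJ)/def2-SVP//B3LYP-D3(BJ)/def2-SVP in the gas phase. Alongside it we have a reaction energy that comes to 9.8 kcal/mol between the reactant and the product, each at its lowest located minimum, in electronic energy at PBE0-D3(BJ)/def2-SVP//B3LYP-D3(BJ)/def2-SVP in the gas phase. Set against the starting point, going from B3LYP-D3(BJ)/def2-SVP to PBE0-D3(BJ)/def2-SVP//B3LYP-D3(BJ)/def2-SVP, in electronic energy in the gas phase, lowers the barrier, counted from the reactant at its lowest located minimum, by 1.5 kcal/mol.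

Now a third functional, paired with a basis set from another family. Here the step shows a barrier of 33.3 kcal/mol above the reactant at its lowest located minimum, in electronic energy at M06-2X/6-31G(d)//B3LYP-D3(BJ)/def2-SVP in the gas phase. The product side comes with a reaction energy that comes to 12.8 kcal/mol between the reactant and the product, each at its lowest located minimum, in electronic energy at M06-2X/6-31G(d)//B3LYP-D3(BJ)/def2-SVP in the gas phase. Expressed as a shift, going from B3LYP-D3(BJ)/def2-SVP to M06-2X/6-31G(d)//B3LYP-D3(BJ)/def2-SVP, in electronic energy in the gas phase, raises the barrier, counted from the reactant at its lowest located minimum, by 5.7 kcal/mol.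

Two levels remain, each with its own functional and its own basis set. The first of them assigns the step a barrier of 31.8 kcal/mol above the reactant at its lowest located minimum, in electronic energy at ωB97X-D/6-311+G(d,p)//B3LYP-D3(BJ)/def2-SVP in the gas phase. With that goes a reaction energy that comes to 11.0 kcal/mol between the reactant and the product, each at its lowest located minimum, in electronic energy at ωB97X-D/6-311+G(d,p)//B3LYP-D3(BJ)/def2-SVP in the gas phase. In shift terms, going from B3LYP-D3(BJ)/def2-SVP to ωB97X-D/6-311+G(d,p)//B3LYP-D3(BJ)/def2-SVP, in electronic energy in the gas phase, raises the barrier, counted from the reactant at its lowest located minimum, by 4.2 kcal/mol.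

The remaining single point assigns a barrier of 31.5 kcal/mol above the reactant at its lowest located minimum, in electronic energy at ωB97M-V/def2-TZVP//B3LYP-D3(BJ)/def2-SVP in the gas phase. Its companion figure is a reaction energy that comes to 10.0 kcal/mol between the reactant and the product, each at its lowest located minimum, in electronic energy at ωB97M-V/def2-TZVP//B3LYP-D3(BJ)/def2-SVP in the gas phase. Finally, going from B3LYP-D3(BJ)/def2-SVP to ωB97M-V/def2-TZVP//B3LYP-D3(BJ)/def2-SVP, in electronic energy in the gas phase, raises the barrier, counted from the reactant at its lowest located minimum, by 3.9 kcal/mol.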